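Student: Which bonds have to be made and which broken in `FC(F)(F)[C:7]#[N+:9][O-:3].C/[N:2]=[CH:6]/CC(F)F>>C[N:2]1[C:7](C(F)(F)F)=[N:9][O:3][C@@H:6]1CC(F)F`?

Tutor: Two bonds have to be made, C7-N2 and O3-C6, and each joins an atom of one molecule to an atom of the other. As drawn, from left to right, this step is a 1,3-dipolar cycloaddition of a nitrile oxide to an imine. On the left stands the nitrile oxide `[O-:3][N+:9]#[C:7]C(F)(F)F`. Its C7 carries a trifluoromethyl group and is triply bonded to N9; N9 bears a formal positive charge and is bonded to O3, which bears a formal negative charge. The imine `C/[N:2]=[CH:6]/CC(F)F` has a methyl group on N2 and a double bond from N2 to C6; C6 carries one hydrogen and a two-carbon chain that ends in a difluoromethyl group. On the right stands one molecule, `C[N:2]1[C:7](C(F)(F)F)=[N:9][O:3][C@@H:6]1CC(F)F`, with a five-membered ring. Its ring runs from N2 through C7, N9, O3 and C6 back to N2. No drawn bond is gone entirely: N2-C6 drops to a single bond, and C7-N9 drops to a double bond. N2 ends up with three single bonds, to its methyl carbon, C7 and C6. C6 is a stereocentre, drawn with one configuration, and bears O3, N2, its hydrogen and the chain. The product carries no formal charges on N9 and O3.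

By reaction energy is meant the difference between the separate, relaxed molecules of the two sides; electronic energies in the gas phase are used throughout; the geometries come from B3LYP-D3(BJ)/def2-SVP and stay the same at both levels. This step's reaction energy is -48.8 kcal/mol at M06-2X/def2-TZVP and -50.6 kcal/mol at ωB97M-V/def2-TZVP: the reaction energy shifts by -1.8 kcal/mol. For this class (77 counted steps), the shift has its median at -2.8 kcal/mol; -3.6 kcal/mol to -1.8 kcal/mol holds eight of ten; this step, one of those counted, lies at the upper end of that span. On a further step of the class, its reaction energy at M06-2X/def2-TZVP less 2.8 kcal/mol stands for the one at ωB97M-V/def2-TZVP, usually to within 1.0 kcal/mol (how far that span reaches from its median); the margin tells how well the one level can stand in for the other in this class, not how accurate either is. This step by the rule: -48.8 kcal/mol less 2.8 kcal/mol comes to -51.6 kcal/mol; the value computed at ωB97M-V/def2-TZVP is -50.6 kcal/mol; the two values lie 1.0 kcal/mol apart, inside the margin; if the 2.8 kcal/mol is left out, the gap comes to 1.8 kcal/mol.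

How often such an estimate holds was counted on some computed cases of the class; for further cases it may hold less often.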